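Let me start with what is drawn. One partner is `C[C:3]1=[CH:7]C[CH:8]=[N:9]1`, a five-membered ring with one nitrogen. C3 carries a methyl group and sits between C7 and N9. C8 is a ring carbon bearing one hydrogen, doubly bonded to N9. One methylene group links C7 and C8 on the other side of the ring. The second partner is `C[CH:5]=O`. Its carbon C5 carries a methyl group, the carbonyl oxygen and H5.

Now the product, `C[C:5](=O)[CH:8]1C[CH2:7][C:3](C)=[N:9]1`. I list what must happen. C5-H5 breaks. C7-H5 forms. C8-C5 forms. C8-N9 drops to a single bond. C3-N9 rises to a double bond. C7-C3 drops to a single bond. The acetyl group ends up on C8, the hydrogen on C7.

What would one expect from the structures alone? The forecaster reasoned that the aldehyde bond to hydrogen is strong and nonpolar. It reasoned that C5 and C8 are both electrophilic, so that no donor-acceptor pull would ease the climb. The forecaster thought the two methyl groups would change this cost very little. It therefore expected a high barrier. The forecaster argued that the hydrogen travels a short way and that its old bond must loosen before the carbon-carbon bond can set. C5-H5 should on this reasoning change ahead of C8-C5. The forecaster expected one continuous event with no hidden intermediate. It reasoned that forming and breaking bonds share the burden, so that the transition state should sit in the middle of the path.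

I fix my terms before I walk the path. For the energies, what follows is electronic energy at B3LYP-D3(BJ)/def2-SVP in the gas phase wherever nothing else is named, with each barrier counted from the complex of the two partners. For the bonds, by bond order is meant the Wiberg bond order in the IAO basis, by charge the IAO charge.

I begin at the reactant end and look at the three bonds around H5 and C5. The calculation gives this starting position: 1% into the stretch of the path in which the bonds change, the electronic energy at B3LYP-D3(BJ)/def2-SVP in the gas phase stands at 16.1 kcal/mol above the complex of the two partners; C7-H5 is 1.96 Å long (bond order 0.05), C8-C5 is 2.52 Å long (0.05), C5-H5 is 1.11 Å long (0.86).

Where is the top? The calculation gives a barrier of 38.0 kcal/mol in electronic energy above the complex of the two partners at B3LYP-D3(BJ)/def2-SVP in the gas phase. Single points on the same geometries give a barrier of 42.3 kcal/mol in electronic energy above the complex of the two partners at ωB97M-V/def2-TZVP//B3LYP-D3(BJ)/def2-SVP in the gas phase. On the height: the blind forecast of 36.0 kcal/mol for the barrier in electronic energy above the complex of the two partners at B3LYP-D3(BJ)/def2-SVP in the gas phase came out 2.0 kcal/mol too low, which counts as a hit.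

Where on the path does that top lie? On its position: the blind forecast that the transition state would be central holds: judged by how far the bond changes have come, the transition state is central.

Next I go past the top and ask where H5 now belongs and how C8-C5 stands. According to the calculation, 77% into the stretch of the path in which the bonds change, the electronic energy at B3LYP-D3(BJ)/def2-SVP in the gas phase stands at 11.8 kcal/mol above the complex of the two partners; C7-H5 is 1.12 Å long (bond order 0.88), C8-C5 is 1.95 Å long (0.71), C5-H5 is 2.01 Å long (0.04).

Does anything interrupt the path between the two ends? On the shape of the path: the blind forecast that the path would run in one stage holds: the path runs in one stage.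

One question is left, the sequence of the old bond to hydrogen and the new carbon-carbon bond. On the sequence: the forecast that C5-H5 would change before C8-C5 along the path has the numbers leaning in its favour: the bond orders past the top put C5-H5 ahead, though it does not lead by enough on every measure for a firm call.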